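Notes to self on `O=[C:6]=[CH2:5].C#C[C:7](N)([OH:8])[OH:4]>>O=[C:6]([OH:8])[CH3:5].C#C[C:7](N)=[O:4]`. Start with what sits where. In `C#C[C:7](N)([OH:8])[OH:4]`, C7 carries four things: an ethynyl group, an amino group, the hydroxyl oxygen O8, and the hydroxyl oxygen O4 with its hydrogen H4. In `O=[C:6]=[CH2:5]`, C6 is the middle carbon of the cumulated unit, with an oxygen on one side and the methylene carbon C5 on the other. The products are `CC(=O)O` and `C#CC(N)=O`.

Bookkeeping from the drawings. C6-O8 forms and C5-H4 forms. H4-O4 breaks and O8-C7 breaks. C7-O4 rises to a double bond, and C5-C6 drops to a single bond. The reacting atoms C6, O8, C7, O4, H4 and C5 close a ring of six atoms at the transition state.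

What would one expect from the structures alone? The forecaster reasoned that C6 is strongly electrophilic, so the attack of O8 on C6 should come ahead of the loss of H4 from O4. The forecaster thought that moving a hydrogen onto a carbon end would be slow to organise. It reasoned that the path would therefore show two stages: carbon-oxygen bond making, then the hydrogen shift along with carbon-oxygen cleavage. The forecaster pictured the transition state as central. On the height, the forecaster argued that the hydrogen has to reach a carbon and that a carbon-oxygen bond has to break, so the barrier should be neither small nor extreme.

Now along the path. Conventions, stated once: barriers are counted from the complex of the two partners; unless something else is named they are given in electronic energy, in the gas phase, at B3LYP-D3(BJ)/def2-SVP; and the bond orders are of Wiberg's kind, in the IAO basis.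

On the way up, look at the two bonds to O8 and compare them with the two bonds to H4: 27% into the stretch of the path in which the bonds change, the electronic energy at B3LYP-D3(BJ)/def2-SVP in the gas phase stands at 18.1 kcal/mol above the complex of the two partners; C5-H4 is 1.88 Å long (bond order 0.11), C6-O8 is 1.90 Å long (0.33), H4-O4 is 1.00 Å long (0.72), O8-C7 is 1.66 Å long (0.64).

Where is the top? The transition state comes at 41% of the stretch of the path in which the bonds change. Regarding its position: the blind forecast that the transition state would be central does not hold: judged by how far the bond changes have come, the transition state is early. The climb comes out as a 21.0 kcal/mol barrier in electronic energy above the complex of the two partners at B3LYP-D3(BJ)/def2-SVP in the gas phase. The single-point refinement on the same geometry yields a 27.5 kcal/mol barrier in electronic energy above the complex of the two partners at ωB97M-V/def2-TZVP//B3LYP-D3(BJ)/def2-SVP in the gas phase. The blind forecast of 28.0 kcal/mol for the barrier in electronic energy above the complex of the two partners at B3LYP-D3(BJ)/def2-SVP in the gas phase came out 7.0 kcal/mol too high.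

How do the four bonds stand at the top? For the oxygen side against the hydrogen side, at the transition state, C6-O8 is further along than H4-O4, and at the transition state, H4-O4 is less advanced than O8-C7. For the two bonds to H4, H4-O4 and C5-H4 are about equally far along at the transition state.

Do the hydrogen's two bonds go as a pair over the whole path? Along the path H4-O4 and C5-H4 change together. As for the sequence, the blind forecast that C6-O8 would change before H4-O4 along the path has the numbers leaning in its favour: they put C6-O8 ahead, though not by enough on every measure for a firm call. Concerning the number of stages, the forecast that the path would run in two stages does not hold: the path runs in one stage.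

Finally the product end, where the thing to check is whether the former H4 sits on C5 and O8 on C6, and how distant O4 and C7 are from their old partners: 98% into the stretch of the path in which the bonds change, the electronic energy at B3LYP-D3(BJ)/def2-SVP in the gas phase stands at 34.1 kcal/mol below the complex of the two partners; C5-H4 is 1.10 Å long (bond order 0.89), C6-O8 is 1.37 Å long (1.02), H4-O4 is 1.95 Å long (0.03), O8-C7 is 2.38 Å long (0.03).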